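`C[Si](C)(C)O/[C:2](=[CH:6]/[CH:4]=[CH2:9])[CH:5]=[CH2:8]>>C[Si](C)(C)O[C:2]1=[CH:5][CH2:8][CH2:9][CH:4]=[CH:6]1`

`N#C/[C:2](=[CH:6]/[CH:4]=[CH2:9])[CH:5]=[CH2:8]>>N#C[C:2]1=[CH:5][CH2:8][CH2:9][CH:4]=[CH:6]1`

One class holds both reactions shown: taken from left to right as drawn, either one is a 6 pi electrocyclic ring closure.

Single change between the two structures: the group on C2, trimethylsiloxy in the trimethylsiloxy member, cyano in the cyano member. Left-hand side of each reaction: an open chain of six carbons, running C8, C5, C2, C6, C4, C9. Right-hand side of each: a six-membered ring of those carbons, with C8 and C9 as its two methylene carbons. The bond changes are the same in both reactions. New on the right: C9-C8, which closes the ring. C4-C6 and C2-C5 each rise to a double bond. C5-C8, C9-C4 and C6-C2 each drop to a single bond. On both sides the changed group is bonded to C2, and C2 is an atom whose bonds change: it is one end of C6-C2 and of C2-C5. Neither end of the new bond C9-C8 carries the group. Going one way round, C5 stands between C2 and C8; going the other way, C6 and C4 stand between C2 and C9.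

The reaction energies compared are electronic ones, from the single level B3LYP-D3(BJ)/def2-SVP; one definition serves both members: right-hand side less left-hand side, taken between the reactant and the product, each at its lowest located minimum; a difference of 1.0 kcal/mol or less is too close to call; above that, the lower reaction energy is the more negative or less positive one; the structures of reactants and products were optimised once, in the gas phase, and both media use them.

For the reaction energy in the gas phase the calculation returns -16.0 kcal/mol for the trimethylsiloxy member and -17.4 kcal/mol for the cyano member; the difference comes to 1.4 kcal/mol, and the lower value belongs to the cyano member.

In a conductor-like polarizable continuum model of toluene, -15.5 kcal/mol is computed as the reaction energy of the trimethylsiloxy member, -17.2 kcal/mol as that of the cyano member: the cyano member is lower in reaction energy by 1.7 kcal/mol.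

Subtracting the trimethylsiloxy member's reaction energy from the cyano member's gives the energy of a formal exchange: the cyano member's reaction forwards, the trimethylsiloxy member's backwards.

The trimethylsiloxy member's reaction energy shifts by +0.5 kcal/mol between the gas phase and the conductor-like model of toluene; the cyano member's shifts by +0.2 kcal/mol; with its sign, the difference is -1.4 kcal/mol before and -1.7 kcal/mol after the change, 0.3 kcal/mol apart.

The count for this class covers 108 pairs built from 88 reactions: one reaction energy shifts by 0.2 kcal/mol and a pair's difference by 0.1 kcal/mol (median sizes); in eight pairs out of ten the difference changes by 0.3 kcal/mol at most; ranking is possible in the gas phase for 81 pairs: in the conductor-like model of toluene the ranking comes out the same in 77, opposite in none, too close to call in 4; that count includes this pair.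

On a further pair from this class, the difference in the gas phase is kept as the estimate in the conductor-like model of toluene, with 0.3 kcal/mol either way covering eight cases out of ten; the lower member stays the lower in 77 of 81 pairs that can be ranked; single reaction energies are shifted at least twice as much, 0.2 kcal/mol against 0.1 kcal/mol in the median; the accuracy of the continuum model is not what these counts test.

This pair: a change of 0.3 kcal/mol in the difference, within the 0.3 kcal/mol that covers eight pairs in ten; the ranking is the same both times: the cyano member lies lower in the gas phase and in the conductor-like model of toluene.

How often such an estimate holds was counted on some computed cases of the class; for further cases it may hold less often.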